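`COB(OC)[C:1]1=[CH:7][C@@H:6]2[C:3](C)=[CH:2][C@H:8]1[C:5](=O)[O:10]2`

Do C8-C5 and C6-O10 really both have to break in `COB(OC)[C:1]1=[CH:7][C@@H:6]2[C:3](C)=[CH:2][C@H:8]1[C:5](=O)[O:10]2>>COB(OC)[c:1]1[cH:8][cH:2][c:3](C)[cH:6][cH:7]1.O=[C:5]=[O:10]`, and what is each molecule on the two sides?

The step drawn here, read from left to right, is a retro-Diels-Alder loss of carbon dioxide from the bicyclic adduct of a 2-pyrone and an alkyne.

Yes, those two bonds are the ones that break, and no bond between atoms that were apart on the left is new on the right. Take the left side slowly. It holds `COB(OC)[C:1]1=[CH:7][C@H:6]2[O:10][C:5](=O)[C@@H:8]1[CH:2]=[C:3]2C`, which is built on a six-membered carbon ring spanned by a two-atom ester bridge. C8 carries one hydrogen and is bonded to C1, C2 and the carbonyl carbon C5. C6 carries one hydrogen and is bonded to C7, C3 and O10. The ring's two drawn double bonds are C1-C7 and C2-C3. The boron of the dimethoxyboryl group stands on C1, directly beside C8, and a methyl group stands on C3, directly beside C6.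

On the right stand two molecules. One is the arene `COB(OC)[c:1]1[cH:8][cH:2][c:3](C)[cH:6][cH:7]1`, a benzene ring with the dimethoxyboryl group on C1 and the methyl group on C3, opposite each other across the ring. C8-C2, C8-C1, C3-C6 and C6-C7, drawn single in the adduct, gain double-bond character as bonds of the benzene ring, and C2-C3 and C1-C7 become bonds of that same ring. C6 and C8 are the two stereocentres of the adduct; in the arene neither is one. The other molecule is carbon dioxide, `O=[C:5]=[O:10]`: the partners of C5 are now O10 and the former carbonyl oxygen, and O10-C5 rises to a double bond.

Electronic energies in the gas phase are used throughout; a reaction energy is the difference between the separate, relaxed molecules of the two sides; only the level of the energy changes: the geometries are those of B3LYP-D3(BJ)/def2-SVP. This step's reaction energy reads -43.1 kcal/mol at B3LYP-D3(BJ)/def2-SVP and -39.7 kcal/mol at ωB97M-V/def2-TZVP; that is a shift of +3.4 kcal/mol. In this class, with 367 steps counted, shifts run from +3.0 kcal/mol to +4.4 kcal/mol in eight cases of ten, with a median of +3.6 kcal/mol; among those counted, this step lies inside that span. On a further step of the class, the estimate of the reaction energy at ωB97M-V/def2-TZVP is the value at B3LYP-D3(BJ)/def2-SVP plus 3.6 kcal/mol; the margin is 0.8 kcal/mol, that span's farthest reach from its median; the margin tells how well the one level can stand in for the other in this class, not how accurate either is. This step by the rule: -43.1 kcal/mol plus 3.6 kcal/mol comes to -39.5 kcal/mol; at ωB97M-V/def2-TZVP the calculation gives -39.7 kcal/mol; the difference, 0.2 kcal/mol, is inside the margin.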